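`CC(=O)[N-:4][N+:1](C)=[CH2:2].CO[CH:6]=[CH2:7]>>CO[C@H:6]1[N:4](C(C)=O)[N:1](C)[CH2:2][CH2:7]1`

`CC(=O)[N-:4][N+:1](C)=[CH2:2].N#CC[CH:6]=[CH2:7]>>CC(=O)[N:4]1[N:1](C)[CH2:2][CH2:7][C@H:6]1CC#N`

The two reactions shown share their class: either one, taken from left to right as drawn, is a 1,3-dipolar cycloaddition of an azomethine imine to an alkene.

Single change between the two: the methoxy group on C6 in the methoxy member is a cyanomethyl group on C6 in the cyanomethyl member. Left-hand side, both members: two separate molecules. One is the same azomethine imine in each, with an acetyl group on N4, the formal minus charge on N4, and N4 bonded to N1. N1 has the formal plus charge, a methyl group and a double bond to the methylene end C2. The other molecule is an alkene, with C7 as its methylene end and C6 as the carbon bearing the group. Right-hand side: one neutral molecule with a five-membered ring of N4, N1, C2, C7 and C6. New on that side are two bonds, C2-C7 and N4-C6. C2-N1 drops to a single bond, C7-C6 drops to a single bond, and both formal charges are gone. The changed group sits on C6 on both sides, and C6 is an atom whose bonds change. In the methoxy member, the group's oxygen is bonded directly to C6. In the cyanomethyl member, a methylene carbon is bonded to C6, and the cyano group sits on that methylene carbon, one atom away from C6.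

The structures of reactants and products were optimised once, in the gas phase, and both media use them; lower means more negative or less positive, and a lower member is named only where the two differ by more than 1.0 kcal/mol; either member's reaction energy is a difference between the separate, relaxed molecules of the two sides: right-hand side less left-hand side; neither the kind of energy nor the level changes: each number is an electronic reaction energy at B3LYP-D3(BJ)/def2-SVP.

In the gas phase the reaction energy of the methoxy member is -49.2 kcal/mol and that of the cyanomethyl member -50.6 kcal/mol; the cyanomethyl member's reaction energy is the lower of the two, by 1.4 kcal/mol.

In a conductor-like polarizable continuum model of toluene, -47.0 kcal/mol is computed as the reaction energy of the methoxy member, -48.8 kcal/mol as that of the cyanomethyl member; the difference comes to 1.8 kcal/mol, and the lower value belongs to the cyanomethyl member.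

On paper, the cyanomethyl member's reaction forwards and the methoxy member's backwards add up to an exchange, whose energy is the cyanomethyl member's reaction energy less the methoxy member's.

Putting the conductor-like model of toluene in place of the gas phase shifts the methoxy member's reaction energy by +2.2 kcal/mol and the cyanomethyl member's by +1.8 kcal/mol; the difference reads -1.4 kcal/mol in the gas phase and -1.8 kcal/mol in the conductor-like model of toluene and so changes by 0.4 kcal/mol.

The count for this class covers 113 pairs built from 146 reactions: signs aside, the median is 2.3 kcal/mol for a reaction energy's shift and 0.5 kcal/mol for a difference's change, and 0.8 kcal/mol bounds the change in eight pairs out of ten; of 82 pairs with a lower member in the gas phase, that member is still the lower in the conductor-like model of toluene in 75, the other one in none, and the call is too close in 7; that count includes this pair.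

In the case of one more pair from this class, take the difference in the conductor-like model of toluene to be its value in the gas phase: within 0.8 kcal/mol of that value eight times out of ten; of the 82 ranked pairs the ranking survives in 75; one reaction energy alone shifts by 2.3 kcal/mol in the median, at least double the 0.5 kcal/mol of a difference; the 0.8 kcal/mol reflects how the differences scatter, not how accurate the continuum model is.

Carried over unchanged, this pair's difference would be off by 0.4 kcal/mol, within the 0.8 kcal/mol allowed; and the cyanomethyl member keeps the lower reaction energy from the gas phase to the conductor-like model of toluene.

How often such an estimate holds was counted on some computed cases of the class; for further cases it may hold less often.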